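What sits on the reacting atoms? The reaction as drawn is `COC(OC)[C@H:3]1[O:2][O:5][O:7][CH2:4]1>>[O:7]=[CH2:4].COC(OC)/[CH:3]=[O+:2]\[O-:5]`. In the reactant, `COC(OC)[C@@H:3]1[CH2:4][O:7][O:5][O:2]1`, C3 bears one hydrogen and a dimethoxymethyl group, whose carbon carries two methoxy groups and a hydrogen of its own. C4 is a methylene end. C3 is the one stereocentre of the molecule as drawn.

What kind of step is this? The step drawn here, read from left to right, is a cycloreversion of a primary ozonide to a carbonyl oxide and a carbonyl compound.

How is the reactant built? C3, O2, O5, O7 and C4 make up a five-membered ring. Its three oxygens stand in an unbroken chain from C3 round to C4, and the ring closes through a direct bond between the two carbons.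

Which bonds are lost? C3-C4 breaks and O5-O7 breaks, and the ring opens into two molecules.

What does each product bear? C4 and O7 leave as formaldehyde, `[CH2:4]=[O:7]`, in which O7-C4 rises to a double bond. In the carbonyl oxide, `COC(/[CH:3]=[O+:2]\[O-:5])OC`, C3-O2 rises to a double bond, O2 bears a positive formal charge and O5 a negative one.

The geometries come from B3LYP-D3(BJ)/def2-SVP; the barriers, electronic energies in the gas phase, count from the reactant at its lowest located minimum. At M06-2X/def2-TZVP this step's barrier is 30.2 kcal/mol, at ωB97M-V/def2-TZVP 28.9 kcal/mol: a move by -1.3 kcal/mol. Eight of ten of the 31 steps of its class computed alike show a move between -1.8 kcal/mol and -1.3 kcal/mol, with a median of -1.4 kcal/mol: this step lies at the upper edge of that span. For a next step computed alike, put the ωB97M-V/def2-TZVP barrier at the M06-2X/def2-TZVP barrier plus the class's median, allowance 0.4 kcal/mol: in the class itself that held for eight of ten or more of the steps. With no median added, this step's two barriers, 30.2 kcal/mol and 28.9 kcal/mol, are 1.3 kcal/mol apart; adding the median gives 28.8 kcal/mol and leaves 0.1 kcal/mol: within the allowance. This step is itself among the 31 steps counted. ωB97M-V/def2-TZVP puts the barriers of this class too high, and here B3LYP-D3(BJ)/def2-SVP happens to be the better guide: in the gas phase it gives this step an electronic barrier of 19.7 kcal/mol above the reactant at its lowest located minimum.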